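We start at the reactant end of the path, with both partners on the board and the step written out in full: `CN(C)C(=O)[CH:5]=[N+:1]=[N-:4].COC(OC)[C:8]#[CH:2]>>COC(OC)[C:8]1=[CH:2][C@H:5](C(=O)N(C)C)[N:1]=[N:4]1`.

Take the diazo partner, `CN(C)C(=O)[CH:5]=[N+:1]=[N-:4]`, atom by atom. C5 carries one hydrogen and the dimethylamide group, and a double bond joins it to N1. N1 is joined in turn to N4, the terminal nitrogen. As drawn, N1 bears the formal positive charge and N4 the formal negative one. The other partner, `[CH:2]#[C:8]C(OC)OC`, has a triple bond between C8 and C2. C2 carries a hydrogen, and C8 carries the carbon with the two methoxy groups.

Now we read the right-hand side of the board. The product is a ring of five atoms, running C8, C2, C5, N1, N4 and back to C8, and its drawing has no formal charges. Two bonds form, C5-C2 and N4-C8. C5-N1 drops to a single bond. C2-C8 goes from triple to double as drawn, and N1-N4 is drawn double on both sides. The dimethylamide group stays on C5, which is now a ring carbon with its one hydrogen, and the carbon with the two methoxy groups stays on C8.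

The step drawn here, read from left to right, is a 1,3-dipolar cycloaddition of a diazo compound to an alkyne.

We want numbers on this path now, so we fix our terms. The bond orders are of Wiberg's kind, in the IAO basis and the charges are IAO charges. The setting, unless another is named: electronic energy, B3LYP-D3(BJ)/def2-SVP, the gas phase, with a barrier measured from the complex of the two partners.

We keep our eyes on the pair C5 and C2 and on the pair N4 and C8. The point at 2% of the stretch of the path in which the bonds change has an electronic energy at B3LYP-D3(BJ)/def2-SVP in the gas phase of 13.1 kcal/mol above the complex of the two partners, with 2.56 Å for C5-C2 (bond order 0.06), 2.56 Å for N4-C8 (0.05).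

Where does the transition state lie? The transition state is reached at 32% of the stretch of the path in which the bonds change. Judged by how far the bond changes have come at the transition state, 28% on average (under 40% early, over 60% late), the transition state is early; the per cent of the stretch says where it lies on the way, which is another measure. The path has a single stage.

How high is that saddle point? In the calculation we find a 21.3 kcal/mol barrier above the complex of the two partners, in electronic energy at B3LYP-D3(BJ)/def2-SVP in the gas phase. Beside it stands a 23.3 kcal/mol barrier above the complex of the two partners, in electronic energy at ωB97M-V/def2-TZVP//B3LYP-D3(BJ)/def2-SVP in the gas phase.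

Back to C5-C2 and N4-C8, the two bonds that form. The point at 75% of the stretch of the path in which the bonds change has an electronic energy at B3LYP-D3(BJ)/def2-SVP in the gas phase of 10.5 kcal/mol below the complex of the two partners, with 1.65 Å for C5-C2 (bond order 0.91), 1.85 Å for N4-C8 (0.78). The point at 75% of that stretch is not the path's end: its energy stands 32.2 kcal/mol above the minimum at the product end of the path. The calculation gives a -42.7 kcal/mol reaction energy between the minima at the two ends of the path, in electronic energy at B3LYP-D3(BJ)/def2-SVP in the gas phase.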